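`C(Oc1ccccc1)c1nc(S[C@H](CC)C)nc(OC[CH:8]=[CH2:6])[c:9]1`

How high is the barrier between a ring radical at C9 and the terminal carbon of its own allyl group? Take the reaction as drawn: `C(Oc1ccccc1)c1nc(S[C@H](CC)C)nc(OC[CH:8]=[CH2:6])[c:9]1>>[CH:8]1[CH2:6][c:9]2c(COc3ccccc3)nc(S[C@H](CC)C)nc2OC1`. What happens here is a closure of a six-membered ring by an aryl radical on an allyl group.

Read the left side with me. It holds a six-membered ring with two nitrogen atoms. The radical carbon of that ring is C9. What stands beside it? One ring neighbour carries the phenoxymethyl group, and the other carries the allyloxy oxygen. The sec-butylsulfanyl group sits on the ring carbon between the two nitrogens.

Which bonds change? One bond forms, C6-C9, and it joins C9 to the terminal methylene carbon of the allyl group. C6-C8 turns into a single bond. On the right you see a new six-membered ring fused to the old one. The radical carbon in the product is C8.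

So how close do the two carbons come at the saddle point? The computation returns C6-C9 at 2.33 Å in the transition structure, and the product shows C6-C9 at 1.51 Å at the path's end. And what about the double bond? The reactant has C6-C8 of length 1.32 Å at the reactant end of the path, the transition state has a C6-C8 length of 1.35 Å at the saddle, and the product has C6-C8 measuring 1.48 Å at the product end.

Now for the energies: gas-phase electronic energy is meant, measured from the minimum at the start of the path. The neural network potential OrbMol v2 produced both energies and geometries. What does the ring closure cost? The answer is a 5.9 kcal/mol barrier. And how do the two sides compare? The step comes out with a -38.6 kcal/mol reaction energy, between the path's two minima. The path started from one starting conformer. The potential imitates ωB97M-V/def2-TZVPD.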